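`C[C:5]#[N+:4][CH-:2][C:9](C1CC1)=[C:8](C)[CH3:10]`

The bonds to make and break, H10-C5 and H10-C10, are read off this reaction: `C[C:5]#[N+:4][CH-:2][C:9](C1CC1)=[C:8](C)[CH3:10]>>C/[CH:5]=[N:4]/[CH:2]=[C:9](/C1CC1)[C:8](C)=[CH2:10]`. As drawn, from left to right, this step is a [1,6] shift of hydrogen from a methyl group, cis to the dipole on the far carbon of the vinyl group, to the nitrile carbon of a C-vinyl nitrile ylide, giving a 2-azatriene.

What sits at the reacting atoms of the ylide? C5 is the nitrile carbon, bearing a methyl group and joined to N4 by a triple bond. N4 carries the formal positive charge, and C2, which bears one hydrogen, carries the formal negative charge. C2 is bonded to C9, which bears a cyclopropyl ring and has a double bond to C8. C8 bears two methyl groups. One of them, C10, holds H10.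

Which bonds of the chain change as drawn? C10-C8 rises to a double bond, C8-C9 drops to a single bond, and C9-C2 rises to a double bond.

What is new in the product? The product `[CH2:10]=[C:8](C)/[C:9](=[CH:2]\[N:4]=[CH:5]\C)C1CC1` has no formal charges. C10 is now a methylene end, and C5 bears the former H10 beside its methyl group and has a double bond to N4.

Both barriers are electronic energies in the gas phase, counted from the reactant at its lowest located minimum, on geometries from B3LYP-D3(BJ)/def2-SVP.

At B3LYP-D3(BJ)/def2-SVP this step's barrier is 11.9 kcal/mol, at ωB97M-V/def2-TZVP 14.9 kcal/mol: a move by +3.0 kcal/mol. The median move among 166 steps of its class computed alike is +2.8 kcal/mol; eight of ten moves range from +2.0 kcal/mol to +3.6 kcal/mol: this step lies inside that span. Take what B3LYP-D3(BJ)/def2-SVP gives for the barrier of a next step computed alike, add the class's median, and the result estimates the ωB97M-V/def2-TZVP barrier within an allowance of 0.8 kcal/mol: the sum lay that near in eight of ten or more of the steps counted. Left as it stands, this step's 11.9 kcal/mol at B3LYP-D3(BJ)/def2-SVP lies 3.0 kcal/mol from its barrier at ωB97M-V/def2-TZVP; counting the median in, the sum is 14.7 kcal/mol, the distance 0.2 kcal/mol: within the allowance. None of the 166 steps counted is this step.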